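The reaction is `[Cl-:4].CC(=O)[CH2:1][Br:5]>>CC(=O)[CH2:1][Cl:4].[Br-:5]`. C1 is a methylene carbon that bears Br5 and is joined on its other side to a carbonyl carbon; a methyl group sits beyond that carbonyl. Cl4 arrives as a free anion and Br5 departs as one. Within the same step Cl4-C1 forms and C1-Br5 breaks.

What would one expect from these structures alone? The forecaster reasoned that the neighbouring carbonyl group could take up electron density gathering at the central carbon, and that this should bring the barrier below that of a plain primary bromide. It reasoned that the remote methyl group should leave the approach to the unbranched carbon open. The forecaster thought that the continuum would remove the well of an ion-dipole complex, so that the climb would be counted against free ions. For the reaction energy, the forecaster argued that the dielectric should stabilise free chloride better than free bromide, while the stronger bond to chlorine should favour the product. It expected the two effects to cancel for the greater part, with a slightly negative balance.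

How high is the saddle point? A convention comes before any value: what follows is electronic energy at ωB97M-V/def2-TZVP on geometries from B3LYP-D3(BJ)/ma-def2-SVP (with p functions on hydrogen) in a conductor-like polarizable continuum model of acetonitrile wherever nothing else is named, with each barrier counted from the separated molecules; the geometries were optimised in that medium too. The optimised structures yield a barrier in electronic energy above the separated molecules at ωB97M-V/def2-TZVP//B3LYP-D3(BJ)/ma-def2-SVP (with p functions on hydrogen) in a conductor-like polarizable continuum model of acetonitrile that comes to 11.9 kcal/mol. On that quantity, the blind forecast of 13.0 kcal/mol for the barrier in electronic energy above the separated molecules at ωB97M-V/def2-TZVP//B3LYP-D3(BJ)/ma-def2-SVP (with p functions on hydrogen) in a conductor-like polarizable continuum model of acetonitrile was 1.1 kcal/mol too high, which counts as a hit.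

Where do the products lie? The blind forecast of -3.0 kcal/mol for the reaction energy in electronic energy between the separate, relaxed molecules of the two sides at ωB97M-V/def2-TZVP//B3LYP-D3(BJ)/ma-def2-SVP (with p functions on hydrogen) in a conductor-like polarizable continuum model of acetonitrile was 3.2 kcal/mol too high.

What does the kind of energy do to the barrier? Zero-point energy is the vibrational energy that a molecule keeps even in its lowest state. With it included, going from electronic energy to electronic energy with zero-point energy at B3LYP-D3(BJ)/ma-def2-SVP (with p functions on hydrogen) in a conductor-like polarizable continuum model of acetonitrile moves the barrier, counted from the separated molecules, by 0.4 kcal/mol, which counts as about the same. For the enthalpy, going from electronic energy to enthalpy at B3LYP-D3(BJ)/ma-def2-SVP (with p functions on hydrogen) in a conductor-like polarizable continuum model of acetonitrile moves the barrier, counted from the separated molecules, by 0.7 kcal/mol, which counts as about the same. The free energy comes next: going from electronic energy to free energy (harmonic, 1 atm) at B3LYP-D3(BJ)/ma-def2-SVP (with p functions on hydrogen) in a conductor-like polarizable continuum model of acetonitrile raises the barrier, counted from the separated molecules, by 5.5 kcal/mol. With the other treatment of low modes, going from electronic energy to free energy (low modes after Grimme, 1 atm) at B3LYP-D3(BJ)/ma-def2-SVP (with p functions on hydrogen) in a conductor-like polarizable continuum model of acetonitrile raises the barrier, counted from the separated molecules, by 6.3 kcal/mol. At the other standard state the calculation arrives at a barrier in free energy (harmonic, 1 M) above the separated molecules at ωB97M-V/def2-TZVP//B3LYP-D3(BJ)/ma-def2-SVP (with p functions on hydrogen) in a conductor-like polarizable continuum model of acetonitrile that comes to 15.5 kcal/mol.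

What do other levels give on the same geometries? Keeping the structures of the saddle point and of the minima on both sides as B3LYP-D3(BJ)/ma-def2-SVP (with p functions on hydrogen) gave them, the barrier in electronic energy above the separated molecules in a conductor-like polarizable continuum model of acetonitrile is 10.6 kcal/mol at B3LYP-D3(BJ)/ma-def2-SVP (with p functions on hydrogen), 7.0 kcal/mol at B3LYP-D3(BJ)/def2-TZVP, 11.9 kcal/mol at M06-2X/def2-TZVP, 14.7 kcal/mol at ωB97X-D/def2-TZVP and 11.9 kcal/mol at ωB97M-V/def2-TZVP.

What does the medium do? For the medium of the geometries, going from the gas phase to a conductor-like polarizable continuum model of acetonitrile at B3LYP-D3(BJ)/ma-def2-SVP (with p functions on hydrogen), both on the geometries optimised in a conductor-like polarizable continuum model of acetonitrile, in electronic energy, raises the barrier, counted from the separated molecules, by 25.5 kcal/mol. For dichloromethane, going from the gas phase to a conductor-like polarizable continuum model of dichloromethane at B3LYP-D3(BJ)/ma-def2-SVP (with p functions on hydrogen), both on the geometries optimised in a conductor-like polarizable continuum model of acetonitrile, in electronic energy, raises the barrier, counted from the separated molecules, by 23.3 kcal/mol, and for water, going from the gas phase to a conductor-like polarizable continuum model of water at B3LYP-D3(BJ)/ma-def2-SVP (with p functions on hydrogen), both on the geometries optimised in a conductor-like polarizable continuum model of acetonitrile, in electronic energy, raises the barrier, counted from the separated molecules, by 25.9 kcal/mol.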